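Study notes, one step to keep: `COC(OC)/[CH:6]=[CH:3]/[CH2:5][O:8][C:9](C(Cl)(Cl)Cl)=[NH:2]>>COC(OC)[C@H:6]([CH:3]=[CH2:5])[NH:2][C:9](C(Cl)(Cl)Cl)=[O:8]`.

First thought on seeing these structures: the forecaster reasoned that exchanging a carbon-nitrogen double bond and a carbon-oxygen single bond for a carbon-oxygen double bond and a carbon-nitrogen single bond should make the step strongly exothermic.

The step drawn here, read from left to right, is a [3,3]-sigmatropic rearrangement of an allylic imidate to an amide (the Overman type).

Reading the drawing before going on. C9 carries the trichloromethyl group, is double-bonded to N2 and is single-bonded to O8. O8 is joined to C5, C5 to C3, and C3 is double-bonded to C6, which carries the dimethoxymethyl group. N2 and C6 are therefore the two ends of a chain of six atoms. Going across the arrow, N2-C6 forms and O8-C5 breaks. C9-O8 rises to a double bond and N2-C9 drops to a single bond. On the other side of the chain, C5-C3 rises to a double bond and C3-C6 drops to a single bond.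

Now the forecast. The forecaster assumed a round starting figure for the barrier of an uncatalysed step in the gas phase. It reasoned that the trichloromethyl group would make C9 more electron-poor, so that negative charge could develop on O8. The forecaster mistakenly thought that the acetal on C6 would stabilise partial positive charge at the carbon where nitrogen bonds, though the acetal's oxygens lie beyond a saturated carbon and withdraw electrons inductively. It concluded that these two groups should trim the starting figure somewhat. For the geometry, the forecaster pictured the forming nitrogen-carbon distance as long. It expected the breaking carbon-oxygen bond to be stretched but not yet far along. The forecaster reasoned that a strongly exothermic step would reach its transition state early. It also thought that the structure would still look like loosely associated allyl and imidate fragments. The forecaster concluded that the transition state should lie early on the path.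

Now the calculation, one item at a time. At the saddle point the six atoms of the ring lie roughly as in the chair form of cyclohexane, not as in its boat form.

Take the bond being made. The product end carries an N2-C6 distance of 1.47 Å at the product end of the path, and the saddle point carries an N2-C6 distance of 2.20 Å at the transition state. The forecast of 2.20 Å for N2-C6 came out exactly right, which counts as a hit.

The bond being broken is next. The computed reactant has an O8-C5 distance of 1.44 Å at the reactant end of the path, and the saddle point has an O8-C5 distance of 1.93 Å at the transition state. The forecast of 1.92 Å for O8-C5 came out 0.01 Å too short, which counts as a hit.

Next, the height of the climb. Unless something else is named, an energy here is an electronic energy at ωB97M-V/def2-TZVP on geometries from B3LYP-D3(BJ)/def2-SVP in the gas phase, and a barrier is counted from the minimum at the reactant end of the path. Keeping the structures of the saddle point and of the minima on both sides as B3LYP-D3(BJ)/def2-SVP gave them, the barrier in electronic energy above the minimum at the reactant end of the path in the gas phase is 27.1 kcal/mol at B3LYP-D3(BJ)/def2-SVP, 35.4 kcal/mol at M06-2X/def2-TZVP, 30.7 kcal/mol at PBE0-D3(BJ)/def2-TZVP, 34.1 kcal/mol at ωB97X-D/def2-SVP and 33.3 kcal/mol at ωB97M-V/def2-TZVP. The blind forecast of 28.0 kcal/mol for the barrier in electronic energy above the minimum at the reactant end of the path at ωB97M-V/def2-TZVP//B3LYP-D3(BJ)/def2-SVP in the gas phase came out 5.3 kcal/mol too low.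

The step as a whole comes with a -17.5 kcal/mol reaction energy in electronic energy between the minima at the two ends of the path at ωB97M-V/def2-TZVP//B3LYP-D3(BJ)/def2-SVP in the gas phase.

What remains is the look of the saddle point. For how far each bond has come, the bond orders are of Wiberg's kind, in the IAO basis and the charges are IAO charges, at B3LYP-D3(BJ)/def2-SVP. The two bonds that form and break stand at an N2-C6 bond order of 0.28 at the transition state and an O8-C5 bond order of 0.41. Around C9 the ring has a C9-O8 bond order of 1.37 and an N2-C9 bond order of 1.58. The allyl part has a C5-C3 bond order of 1.39 and a C3-C6 bond order of 1.51. Along the path the bonds change in one stage. As progress, N2-C6 has covered 29% of the way to its product bond order at the transition state, and O8-C5 has covered 54% of the way to its product bond order. The two forming and breaking bonds have made 41% of their change in bond order on average. On where the saddle point sits, the blind forecast that the transition state would be early does not hold: the saddle point is central.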